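`CC(=O)O[C@H:3]1[C:9](=O)[C:2](C)=[C:6]1C`

The bonds at stake are C9-C3, C9-C2, C6-C3 and C2-C6, all between the labelled atoms of this reaction: `CC(=O)O[C@H:3]1[C:9](=O)[C:2](C)=[C:6]1C>>CC(=O)O/[CH:3]=[C:6](\C)[C:2](C)=[C:9]=O`. As drawn, from left to right, this step is an electrocyclic ring opening of a cyclobutenone to a vinylketene.

The reactant is a four-membered ring of carbon atoms, running C3, C9, C2, C6 and back to C3. C9 is a ketone carbon, and its oxygen stands outside the ring on a double bond. C2 and C6 share the one double bond of the ring, and each of them bears a methyl group. C3 is the saturated ring carbon: it bears a hydrogen and an acetoxy group, attached through oxygen, and it is drawn as a stereocentre. Its two ring neighbours are C9 and C6. The bond that opens the ring therefore lies between the ketone carbon and the carbon with the acetoxy group.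

C9-C3 breaks. C9-C2 rises to a double bond. C6-C3 rises to a double bond. C2-C6 drops to a single bond. No atom leaves the molecule and none joins it, and the acetoxy group stays on C3 with its own carbonyl and methyl group untouched.

The product is an open chain with two new double bonds. C9 now bears its oxygen and C2 and nothing else, with a double bond to each: this is the ketene end of the chain. C2 bears its methyl group and a single bond to C6. C3 is now an alkene carbon with its hydrogen and the acetoxy group, and the stereocentre is gone. The new double bond is drawn with a defined geometry, the acetoxy oxygen on the same side as the methyl group on C6.

In this class one molecule passes through the saddle point; level, geometries and harmonic frequencies: B3LYP-D3(BJ)/def2-SVP; an ideal gas, 298.15 K, 1 atm; barriers count from the reactant at its lowest located minimum. A Gibbs free energy of activation adds to the electronic barrier the changes in zero-point energy, thermal enthalpy and, times minus the temperature, entropy. 25.1 kcal/mol in electronic energy, 22.1 kcal/mol in free energy: a correction of -3.0 kcal/mol. The entropy term alone comes to -1.3 kcal/mol: a single molecule keeps its translation and nearly all its rotation on the way to the saddle point. In the 606 reactions counted for this class the median correction is -1.8 kcal/mol, four in five from -2.4 kcal/mol to -1.3 kcal/mol; here it lies under that range. A margin of 0.6 kcal/mol around the electronic barrier less 1.8 kcal/mol took in at least four in five of these reactions: keep it for a further reaction. 25.1 kcal/mol less 1.8 kcal/mol leaves 23.3 kcal/mol; computed: 22.1 kcal/mol; the gap, 1.2 kcal/mol, lies outside the margin.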